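`CCOC(=O)[C:5]1=[C:7](C)[CH2:4][S:9](=O)(=O)[CH2:6]1>>CCOC(=O)[C:5]([C:7](C)=[CH2:4])=[CH2:6].O=[S:9]=O`

`CO[C:5]1=[C:7](C)[CH2:4][S:9](=O)(=O)[CH2:6]1>>CO[C:5]([C:7](C)=[CH2:4])=[CH2:6].O=[S:9]=O`

The two reactions shown share their class: either one, taken from left to right as drawn, is a cheletropic loss of sulfur dioxide from a 3-sulfolene to a diene.

The single change between the two structures is the group on C5: an ethoxycarbonyl group in the ethoxycarbonyl member, a methoxy group in the methoxy member. The left-hand side of each reaction holds one molecule, a five-membered ring of C4, S9, C6, C5 and C7 in which S9 carries two oxygen atoms. The right-hand side holds two molecules: sulfur dioxide, made up of S9 and those two oxygen atoms, and a diene, an open chain that runs C4, C7, C5, C6. Two bonds are gone on the right-hand side, C4-S9 and C6-S9, so the ring is open and S9 is bonded to no carbon atom. The right-hand side has double bonds at C4-C7 and C5-C6, both single on the left-hand side; C7-C5, double on the left-hand side, is single on the right-hand side. On both sides the changed group sits on C5, an end of C5-C6 and of C7-C5. C5 is bonded to C6, an end of the broken bond C6-S9, and it is one atom further from C4, an end of C4-S9.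

Only the level changes; the reaction energies stay electronic and in the gas phase; a difference of 1.0 kcal/mol or less is too close to call; above that, the lower reaction energy is the more negative or less positive one; the structures of reactants and products were optimised once, at B3LYP-D3(BJ)/def2-SVP, and both levels use them; either member's reaction energy is a difference between the separate, relaxed molecules of the two sides: right-hand side less left-hand side.

The reaction energies at B3LYP-D3(BJ)/def2-SVP are 13.0 kcal/mol (the ethoxycarbonyl member) and 5.0 kcal/mol (the methoxy member); the methoxy member's reaction energy is the lower of the two, by 8.0 kcal/mol.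

Taken at B3LYP-D3(BJ)/def2-TZVP, the reaction energy is 18.4 kcal/mol in the ethoxycarbonyl member's case and 10.8 kcal/mol in the methoxy member's, so that the methoxy member lies 7.6 kcal/mol lower.

Run the methoxy member's reaction forwards and the ethoxycarbonyl member's backwards, on paper: the energy of that exchange is the methoxy member's reaction energy less the ethoxycarbonyl member's.

On going from B3LYP-D3(BJ)/def2-SVP to B3LYP-D3(BJ)/def2-TZVP the reaction energy of the ethoxycarbonyl member shifts by +5.4 kcal/mol, the one of the methoxy member by +5.8 kcal/mol; with its sign, the difference is -8.0 kcal/mol before and -7.6 kcal/mol after the change, 0.4 kcal/mol apart.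

From 293 reactions of this class 397 pairs were formed and counted: this change of level shifts a reaction energy by 4.3 kcal/mol and the difference within a pair by 0.5 kcal/mol, median sizes; in eight pairs out of ten the difference changes by at most 1.1 kcal/mol; 300 pairs can be ranked at B3LYP-D3(BJ)/def2-SVP, and at B3LYP-D3(BJ)/def2-TZVP the ranking is unchanged in 274, reversed in none and lost, as too close, in 26; that count includes this pair.

Given a further pair from this class, take the difference at B3LYP-D3(BJ)/def2-TZVP to be its value at B3LYP-D3(BJ)/def2-SVP: within 1.1 kcal/mol of that value eight times out of ten; the ranking is kept in 274 of 300 ranked pairs; one reaction energy alone shifts by 4.3 kcal/mol in the median, at least double the 0.5 kcal/mol of a difference; agreement between the two settings is counted; the accuracy of either level is a separate matter.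

For this pair the rule is off by 0.4 kcal/mol, a miss within the 1.1 kcal/mol that covers eight pairs in ten; the ranking is the same both times: the methoxy member lies lower at B3LYP-D3(BJ)/def2-SVP and at B3LYP-D3(BJ)/def2-TZVP.

How often such an estimate holds was counted on some computed cases of the class; for further cases it may hold less often.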